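The azide `Fc1ccc([N:8]=[N+:2]=[N-:3])cc1` carries its para-fluorophenyl ring on N8. N2 is the central nitrogen, drawn with the positive formal charge, and N3 is the terminal nitrogen, drawn with the negative one and bearing no group. The alkyne `CS[C:1]#[CH:7]` carries a methylthio group on C1 and a single hydrogen on C7. Each molecule offers one substituted end and one unsubstituted end.

These ends can meet in two ways. On the substituted carbon at substituted nitrogen path, `Fc1ccc([N:8]=[N+:2]=[N-:3])cc1.CS[C:1]#[CH:7]>>CS[c:1]1[n:8](-c2ccc(F)cc2)[n:2][n:3][cH:7]1`, N8-C1 and N3-C7 form, and the product is `CSc1cnnn1-c1ccc(F)cc1`. On the substituted carbon at terminal nitrogen path, `Fc1ccc([N:8]=[N+:2]=[N-:3])cc1.CS[C:1]#[CH:7]>>CS[c:1]1[n:3][n:2][n:8](-c2ccc(F)cc2)[cH:7]1`, N8-C7 and N3-C1 form, and the product is `CS[c:1]1[cH:7][n:8](-c2ccc(F)cc2)[n:2][n:3]1`. Each product holds a ring of five atoms, made of C1, C7 and the three nitrogens. In `CS[c:1]1[cH:7][n:3][n:2][n:8]1-c1ccc(F)cc1` the carbon bearing sulfur is bonded to the nitrogen bearing the aryl ring. In `CS[c:1]1[cH:7][n:8](-c2ccc(F)cc2)[n:2][n:3]1` C7 stands between them.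

What could be told from the structures alone? The forecaster reasoned that the methylthio group would polarise the triple bond and leave C7 as the nucleophilic end. It reasoned that C1 would carry the positive character. The forecaster thought that the azide would be electrophilic at N3. The forecaster expected that C7 and N3 would be the natural match. The forecaster argued that the substituted carbon at terminal nitrogen path would run against the polarity of both partners. The forecaster expected that the substituted carbon at substituted nitrogen path would have the lower barrier.

Here the level is ωB97M-V/def2-TZVP//B3LYP-D3(BJ)/def2-SVP in the gas phase, energies are told in electronic energy and a barrier is measured from the separated molecules, save where something else is named. On the barriers, the blind forecast that the substituted carbon at substituted nitrogen path would have the lower barrier does not hold: the barrier in electronic energy above the separated molecules at ωB97M-V/def2-TZVP//B3LYP-D3(BJ)/def2-SVP in the gas phase on the substituted carbon at substituted nitrogen path, 18.8 kcal/mol, and that on the substituted carbon at terminal nitrogen path, 18.7 kcal/mol, are about the same.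

Next come the transition states, and by bond order is meant the Wiberg bond order in the IAO basis, at B3LYP-D3(BJ)/def2-SVP. On the substituted carbon at substituted nitrogen path, the reacting atoms form a ring of five atoms at the transition state. N8-C1 stands at 19% of its change in bond order at the transition state of the substituted carbon at substituted nitrogen path, and N3-C7 stands at 26% of its change in bond order.

The substituted carbon at terminal nitrogen path makes the other pair of bonds. N8-C7 stands at 24% of its change in bond order at the transition state of the substituted carbon at terminal nitrogen path, and N3-C1 stands at 21% of its change in bond order. N8-C7 and N3-C1 are about equally far along at the transition state of the substituted carbon at terminal nitrogen path.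

With both transition states in view, the two barriers can be set side by side. The barrier in electronic energy above the separated molecules at ωB97M-V/def2-TZVP//B3LYP-D3(BJ)/def2-SVP in the gas phase of the substituted carbon at terminal nitrogen path and that of the substituted carbon at substituted nitrogen path lie 0.1 kcal/mol apart, which counts as about the same. The substituted carbon at terminal nitrogen path and the substituted carbon at substituted nitrogen path lie too close to name a winner.

What, then, sets the two transition states apart? Two comparisons come next. The mean share of their change in bond order that the two forming bonds have made at the transition state of the substituted carbon at substituted nitrogen path, 23%, and that at the transition state of the substituted carbon at terminal nitrogen path, 23%, are about the same. Between the forming bonds of each path, the synchronicity at the transition state of the substituted carbon at terminal nitrogen path, 0.94, is larger than that at the transition state of the substituted carbon at substituted nitrogen path, 0.86. As for their position on the path, the transition state is early in both paths.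

The products come next. The reaction energy in electronic energy between the separate, relaxed molecules of the two sides at ωB97M-V/def2-TZVP//B3LYP-D3(BJ)/def2-SVP in the gas phase on the substituted carbon at substituted nitrogen path, -71.2 kcal/mol, and that on the substituted carbon at terminal nitrogen path, -71.3 kcal/mol, are about the same.

How far the barriers hang on the method is the last thing to look at. The barrier in electronic energy above the separated molecules at B3LYP-D3(BJ)/def2-SVP in the gas phase on the substituted carbon at substituted nitrogen path, 12.4 kcal/mol, and that on the substituted carbon at terminal nitrogen path, 13.3 kcal/mol, are about the same.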